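The first thought on seeing `C/[N:4]=[N+:5](\C)[N-:2]c1cccc(Cl)c1.C[C:6]#[CH:9]>>C[N:4]1[N:5](C)[N:2](c2cccc(Cl)c2)[CH:9]=[C:6]1C` would be of a three-nitrogen dipole meeting a triple bond. The step drawn here, read from left to right, is a 1,3-dipolar cycloaddition of an azimine to an alkyne. Partner A is `C/[N:4]=[N+:5](\C)[N-:2]c1cccc(Cl)c1`, which bears N2, N4 and N5, and partner B is `[CH:9]#[C:6]C`, which bears C6 and C9.

The drawing settles the connectivity. N2 carries the chloroaryl ring and a formal negative charge, with the chlorine meta to N2. N5 stands in the middle of the chain with a methyl group and a formal positive charge, and N4 at the far end carries a methyl group of its own. On the alkyne, C9 is the terminal carbon with its hydrogen, and C6 carries the methyl group. Two new bonds form, N4-C6 and N2-C9, so a five-membered ring of three nitrogens and two carbons closes. The drawn product keeps a double bond between C6 and C9, and the N4-N5 double bond becomes a single bond.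

The forecaster reasoned that N2 was the nucleophilic end of the dipole. It reasoned that the meta chlorine would temper this slightly. It took C9 for the more electrophilic of the two alkyne carbons, probably mistakenly, since the methyl group on C6 makes C9 the more nucleophilic one, and on that premise it expected the N2-C9 contact to lead. The methyl group on C6 was expected to hold back the bond from N4. The forecaster concluded that N2-C9 would be noticeably shorter than N4-C6 at the saddle point. The forecaster pictured the transition state at a central position along the path. The forecaster argued that a strongly polarized dipole and an unactivated partner B would give a moderate electronic barrier. It reasoned that two molecules joining in one ordered transition state would pay an entropy cost on top. The expected free-energy barrier would combine the two contributions.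

The geometry of the saddle point is the place to begin. The optimised structure has a single imaginary frequency of 435i cm-1. Of the stretching of the two forming bonds in the imaginary mode, N4-C6 makes up 51%. For the bond at the methyl-bearing nitrogen, the calculation places N4-C6 at 2.12 Å at the transition state. The forecast of 2.36 Å for N4-C6 came out 0.24 Å too long. At the aryl-bearing end of the dipole, the same structure has N2-C9 at 2.16 Å. The forecast of 2.12 Å for N2-C9 came out 0.04 Å too short, which counts as a hit. Set side by side, N2-C9 at the transition state, 2.16 Å, is longer than N4-C6, 2.12 Å. The ring-closed structure then has N4-C6 at 1.40 Å at the product end of the path and N2-C9 at 1.44 Å.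

Lengths alone leave open where the saddle point lies on the path, and a second measure is needed for that question. Here bond orders are Wiberg bond orders in the IAO basis and charges are IAO charges, at B3LYP-D3(BJ)/def2-SVP. The computed structure carries an N4-C6 bond order of 0.36 at the transition state and an N2-C9 bond order of 0.33. N4-C6 has covered 33% of the way to its product bond order, and N2-C9 has covered 32% of the way to its product bond order. The two forming bonds have made 32% of their change in bond order on average. The blind forecast that the transition state would be central does not hold: the transition state is early. Within the partners, the same structure has an N4-N5 bond order of 1.28 at the transition state, an N5-N2 bond order of 1.26 and a C6-C9 bond order of 2.45. As for the relation between the forming bonds, at the transition state, N4-C6 and N2-C9 are about equally far along. Along the path N2-C9 and N4-C6 change together, and along the path the bonds change in one stage.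

The energies of the step come next. Barriers are counted from the separated molecules; unless something else is named they are given in free energy (low modes after Grimme, 1 M), in the gas phase, at ωB97M-V/def2-TZVP//B3LYP-D3(BJ)/def2-SVP. The overall balance of the step is a reaction energy in free energy (low modes after Grimme, 1 M) between the separate, relaxed molecules of the two sides at ωB97M-V/def2-TZVP//B3LYP-D3(BJ)/def2-SVP in the gas phase that comes to -42.2 kcal/mol. The climb can be divided between the deformation of each partner and the contact between them. The 16.0 kcal/mol of electronic energy to distort partner A, the 12.1 kcal/mol of electronic energy to distort partner B and the electronic interaction energy of -13.6 kcal/mol between them add up to the barrier of 14.5 kcal/mol in electronic energy above the separated molecules at B3LYP-D3(BJ)/def2-SVP in the gas phase. Of the two deformations, the electronic distortion energy of partner B at B3LYP-D3(BJ)/def2-SVP in the gas phase, 12.1 kcal/mol, is smaller than that of partner A, 16.0 kcal/mol.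

The surroundings enter through continuum models of two solvents. Going from the gas phase to the SMD (solvation model based on density) continuum model of toluene at B3LYP-D3(BJ)/def2-SVP, in electronic energy, raises the barrier, counted from the separated molecules, by 1.1 kcal/mol. Going from the gas phase to the SMD (solvation model based on density) continuum model of acetonitrile at B3LYP-D3(BJ)/def2-SVP, in electronic energy, raises the barrier, counted from the separated molecules, by 2.2 kcal/mol.

The remaining question is the height of the free-energy barrier, and it can be followed across several levels. The barrier in free energy (low modes after Grimme, 1 M) above the separated molecules in the gas phase, always with the saddle point and the minima on both sides as optimised at B3LYP-D3(BJ)/def2-SVP, comes to 25.9 kcal/mol at B3LYP-D3(BJ)/def2-SVP, 33.7 kcal/mol at B3LYP/6-31G(d), 29.6 kcal/mol at B3LYP-D3(BJ)/def2-TZVP, 27.9 kcal/mol at PBE0-D3(BJ)/def2-TZVP and 29.1 kcal/mol at ωB97M-V/def2-TZVP. The blind forecast of 27.0 kcal/mol for the barrier in free energy (low modes after Grimme, 1 M) above the separated molecules at ωB97M-V/def2-TZVP//B3LYP-D3(BJ)/def2-SVP in the gas phase came out 2.1 kcal/mol too low.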